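The path starts at the reactant end, where no bond has yet started to change, and the whole step is drawn as `COC(=O)[C:6]1=[C:3](c2ncco2)[O:2][C:8](=[O:10])[C:9]1=[O:4]>>COC(=O)[C:6]([C:3](c1ncco1)=[O:2])=[C:9]=[O:4].[C-:8]#[O+:10]`. The step drawn here, read from left to right, is a loss of carbon monoxide from a furan-2,3-dione to an alpha-oxoketene. The reactant is a single molecule built on a five-membered ring. Going round that ring, the atoms are C6, C3, O2, C8 and C9, and a bond from C9 back to C6 closes it. Four of these atoms are carbon and one, O2, is oxygen. C6 and C3 are joined by the carbon-carbon double bond of the ring. C8 stands between O2 and C9 and carries O10 as a carbonyl oxygen, so C8 is the carbonyl carbon of a cyclic ester. C9 carries O4 as a second carbonyl oxygen, so C9 is a ketone carbon, and the two carbonyl carbons C8 and C9 are directly bonded. Outside the ring, C6 bears a methyl ester group, attached through its carbonyl carbon. C3 bears an oxazole ring, attached through the carbon that lies between the nitrogen and the oxygen of that ring, and C3 also holds O2. These two groups appear unchanged on the product side. The products are two molecules: `COC(=O)[C:6](=[C:9]=[O:4])[C:3](=[O:2])c1ncco1`, which holds every atom of the reactant except C8 and O10, and carbon monoxide, `[C-:8]#[O+:10]`, made of exactly these two atoms. Two bonds break, O2-C8 and C8-C9. These are the two bonds that tie C8 to the rest of the ring, so C8 departs with O10 and the ring opens. No bond forms between atoms that were apart in the reactant. The remaining changes are changes of order among atoms already bonded. C8-O10 rises to the triple bond of carbon monoxide. O2-C3 rises to a double bond, and C3 becomes a ketone carbon that carries the oxazole ring. C6-C3 drops to a single bond. C9-C6 rises to a double bond. O4 stays attached to C9, and the atoms C6, C9 and O4 make up the ketene unit of the product. In that product C6 is bonded to three carbons: the carbonyl carbon of the methyl ester group, the ketone carbon C3 and the ketene carbon C9. Counted from the minimum at the reactant end of the path, the energies are electronic, at B3LYP-D3(BJ)/def2-SVP in the gas phase; how far a bond has come is measured by the share made of its change in Wiberg bond order from end to end of the path. 26.9 kcal/mol is the barrier, +15.0 kcal/mol the reaction energy. The saddle point in numbers: O2-C8 2.08 Å (bond order 0.23) and C8-C9 2.03 Å (bond order 0.39). At the saddle point the two breaking bonds have come 66% of their way on the mean; its class, 158 steps computed alike, has a median of 69%, with eight of ten from 65% to 74%: this step lies at the lower edge of that span, within a point of its end. Of these steps the half with a reaction energy of +18.8 kcal/mol or under has its saddle points at a median of 67%, the other half at 72%: in this class the bonds have come less far at the saddle points of the less uphill steps; this step is of the less uphill half. Three classes, computed alike and ordered by their median reaction energies, each with that median and, behind it, the median of how far the bonds have come at its saddle points: a 1,3-dipolar cycloaddition of an azide to an alkyne, 145 steps: -66.6 kcal/mol, 22%; a 4 pi electrocyclic ring closure of a pentadienyl cation, 43 steps: -19.5 kcal/mol, 29%; this step's class, 158 steps: +18.8 kcal/mol, 69%. Over the steps of this step's class the bond in O2-C8's place is the further along at the saddle point in 78 of every 100, the one in C8-C9's place in 0; in 22 the two are level or no call can be made; in this step O2-C8 is the further along. In this step's class the bonds have come within 5 points of the class's median in eight of ten or more of the steps: so much to allow for on a next step of the class; less far the less uphill that next step is. This step's reaction energy is better taken from ωB97M-V/def2-TZVP, which on the same geometries gives +7.4 kcal/mol. At ωB97M-V/def2-TZVP the median reaction energy for this step's class would be about +12 kcal/mol in place of +18.8 kcal/mol.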